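The case under discussion is `NC(=O)C[C@@H:6]1[O:7][CH2:2]1>>NC(=O)C[C-:6]=[O+:7][CH3:2]`. How far has each of the three forming and breaking bonds come at the transition state?

As drawn, the reactant `NC(=O)C[C@@H:6]1[O:7][CH2:2]1` is a three-membered cyclic ether. Its ring holds the oxygen O7, the methylene carbon C2 and the stereocentre C6. C6 carries the hydrogen H6 and, outside the ring, a methylene group that leads to a primary amide. In the product `NC(=O)C[C-:6]=[O+:7][CH3:2]` the ring is gone. C6-C2 breaks and C6-H6 breaks, while C2-H6 forms, so the former ring methylene becomes a methyl group on O7. C6 is left with two neighbours, O7 and the side-chain methylene, and is drawn with a formal negative charge next to a formally positive O7; C6-O7 rises to a double bond. The amide and its methylene link are drawn alike on both sides. At the transition state the three atoms C6, C2 and H6 form a ring, and the changing bond C6-O7 lies outside it.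

The bonds come before the atoms in this discussion.

Bond by bond, the Wiberg order (IAO basis, at B3LYP-D3(BJ)/def2-SVP) at the reactant end of the path, then at the transition state, then at the product end: C2-H6 0.00, 0.52, 0.95; C6-H6 0.93, 0.37, 0.01; C6-C2 1.00, 0.48, 0.06; C6-O7 0.94, 0.97, 1.50.

On the question put to the drawing, the calculation finds that the bonds that form or break have come about equally far at the transition state: between 55% and 61% of their change in bond order. What kind of motion carries the molecule over the saddle point? According to the frequency analysis, the transition state has a single imaginary frequency of 842i cm-1; of the stretching of the three forming and breaking bonds in that mode C6-H6 makes up the largest share, 63%. C6-H6 is the bond from the stereocentre to the hydrogen that ends up in the methyl group.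

The drawing places formal charges on C6 and O7 in the product alone, which leaves open what the atoms carry along the path.

Reactant end of the path, transition state, product end: in that order, the named atoms' IAO charges, at B3LYP-D3(BJ)/def2-SVP, in e: O7 -0.41, -0.36, -0.20; C6 0.09, -0.04, -0.01; H6 0.13, 0.18, 0.15; C2 -0.06, -0.10, -0.22.

The computed populations show that among the named atoms C6 has become more negative by 0.13 e on the way to the transition state, more than any other. C6 is the carbon that gives up both its hydrogen and its ring partner C2, and that keeps O7 and the side chain as its neighbours. As to the timing, about half of the shift in charge on the named atoms is done by the transition state. What is shown concerns the four named atoms only; nothing is given for the amide group.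

What remains is the height of the saddle point, for which the calculation gives a barrier of 73.9 kcal/mol in electronic energy above the minimum at the reactant end of the path at ωB97M-V/def2-TZVP//B3LYP-D3(BJ)/def2-SVP in the gas phase.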